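In `c1csc(/[CH:5]=[CH:9]/[CH:6]=[CH2:4])c1.COC(=O)[CH:3]=[CH2:2]>>COC(=O)[C@H:3]1[CH2:4][CH:6]=[CH:9][C@@H:5](c2cccs2)[CH2:2]1`, two bonds have to be made, C4-C3 and C5-C2. The methylene end C4 of the diene meets the ester-bearing C3, and C5, which carries the sulfur-containing ring, meets the methylene end C2 of the other partner. C4-C6, C9-C5 and C3-C2 each drop to a single bond, and C6-C9 rises to a double bond. The new ring holds six carbon atoms, in the order C3, C4, C6, C9, C5 and C2, with C2 between C3 and C5. The ester group stays on C3 and the sulfur-containing ring stays on C5 in the product.

The step drawn here, read from left to right, is a Diels-Alder reaction.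

The transition state of this path is endo, with the ester carbonyl group s-cis to the reacting C3-C2 double bond. What, then, is the barrier of this step? A saddle point is one structure: how many figures does it carry once its energy is evaluated in different ways, and how far apart do they stand? And where does the path end?

Numbers need a convention. The level is ωB97M-V/def2-TZVP//B3LYP-D3(BJ)/def2-SVP in the gas phase, the energies are given in electronic energy and a barrier is counted from the separated molecules, unless something else is named. For the endo saddle point, the calculation arrives at a barrier that comes to 17.3 kcal/mol in electronic energy above the separated molecules at ωB97M-V/def2-TZVP//B3LYP-D3(BJ)/def2-SVP in the gas phase.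

Now the same saddle point at the other levels. The barrier in electronic energy above the separated molecules in the gas phase, always with the saddle point and the minima on both sides as optimised at B3LYP-D3(BJ)/def2-SVP, comes to 11.6 kcal/mol at B3LYP-D3(BJ)/def2-SVP, 15.8 kcal/mol at B3LYP-D3(BJ)/def2-TZVP, 9.5 kcal/mol at PBE0-D3(BJ)/def2-SVP and 17.3 kcal/mol at ωB97M-V/def2-TZVP. Two of these figures can also be read as shifts. Set against B3LYP-D3(BJ)/def2-SVP, B3LYP-D3(BJ)/def2-TZVP//B3LYP-D3(BJ)/def2-SVP raises the barrier, counted from the separated molecules, by 4.2 kcal/mol; both barriers are in electronic energy in the gas phase. In the second comparison, set against B3LYP-D3(BJ)/def2-SVP, PBE0-D3(BJ)/def2-SVP//B3LYP-D3(BJ)/def2-SVP lowers the barrier, counted from the separated molecules, by 2.1 kcal/mol; both barriers are in electronic energy in the gas phase.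

The last question concerns the end of the path, the ring with its new bonds in place. The step shows a -38.6 kcal/mol reaction energy in electronic energy between the minima at the two ends of the path at ωB97M-V/def2-TZVP//B3LYP-D3(BJ)/def2-SVP in the gas phase. It shows a -34.7 kcal/mol reaction energy in electronic energy between the minima at the two ends of the path at B3LYP-D3(BJ)/def2-SVP in the gas phase.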